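I look at the drawn structures: `OC(C)(CNC(=O)/[CH:1]=[CH:8]/CCC(=O)O)C.[CH:7]1C[CH:6]=[CH:4][CH:3]=1.c1c(NC(=S)NC2CCCCC2)cc(C(F)(F)F)cc1C(F)(F)F>>OC(=O)CC[C@H:8]1[C@H:6]2C[C@@H:7]([C@@H:1]1C(=O)NCC(C)(O)C)[CH:3]=[CH:4]2.c1c(cc(cc1C(F)(F)F)NC(NC1CCCCC1)=S)C(F)(F)F`. I read the left side. The substrate has a double bond between C1 and C8. C1 bears the amide carbonyl. C8 bears the chain with the carboxylic acid. The cyclopentadiene has double bonds at C6-C4 and C3-C7, with C4-C3 single between them. A methylene carbon links C6 and C7. The aryl cyclohexyl thiourea stands on both sides, drawn unchanged. Now I read across the arrow. C8-C6 forms. C1-C7 forms. C1-C8 becomes single. C6-C4 and C3-C7 each drop to a single bond. C4-C3 becomes double. The reaction is a Diels-Alder reaction of an unsaturated carbonyl compound with a thiourea beside it.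

The forecaster had the drawings, the changing bonds, the method and the questions, but no number. The forecaster reasoned that the thiourea binds the amide carbonyl and draws electron density from the alkene. It judged the alkene to be only moderately activated. It reasoned that an amide is a weaker acceptor than an ester or a ketone. It argued that nitrogen donates into the carbonyl. It thought the alkyl chain on C8 would raise the alkene's orbital energies and hinder that carbon. It expected thiourea binding to offset only part of that. It reasoned that the very reactive diene would work against this deactivation. From that balance the forecaster inferred a figure for the barrier.

The forecaster then turned to the forming bonds. It reasoned that C8 is the beta carbon of the conjugated acceptor. It expected C8 to have the larger coefficient in the acceptor orbital and to meet C6 first. It thought C1 would bond later as charge built up on the alpha position. It judged that binding at the carbonyl would increase this imbalance. It thought the chain on C8 would push the other way. It concluded that the imbalance would be moderate, and it guessed a length for each forming bond.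

Now the calculation. Both geometries and energies were produced by a neural network potential, OrbMol v2. The potential mimics ωB97M-V/def2-TZVPD. Energies and geometries both carry a correction from a small network trained on like steps at the potential's target DFT level. Values are gas-phase electronic energy, counted from the starting minimum; at the reactant end the molecules form a single complex.

I take the height of the step. The step has a 19.6 kcal/mol barrier. The blind guess of 20.0 kcal/mol for the barrier was 0.4 kcal/mol too high. For the step as a whole I note an energy of reaction of -21.3 kcal/mol from start to end of the path, the products lying together as one complex. Just one starting arrangement and conformer of the partners was followed.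

Next I want a scale for the new bonds. I note C8-C6 of length 1.56 Å at the path's end and a C1-C7 distance of 1.57 Å at the path's product end.

Now I go to the saddle point. GFN2-xTB yielded the bond orders, of Wiberg's kind. The forming bonds show a C8-C6 bond order of 0.41 in the transition structure and a C1-C7 bond order of 0.25. The alkene bond shows a C1-C8 bond order of 1.43. Inside the diene I read a C6-C4 bond order of 1.42, a C4-C3 bond order of 1.40 and a C3-C7 bond order of 1.50.

I finish with the distances. I take C8-C6 on its own, and the computed structure has C8-C6 measuring 2.07 Å at the saddle. The forecast of 2.13 Å for C8-C6 proved 0.06 Å too long. For the other new bond, the same structure has C1-C7 measuring 2.34 Å in the transition state. The forecast of 2.36 Å for C1-C7 proved 0.02 Å too long. Not drawn is a hydrogen bond at all three points, from a hydrogen on nitrogen of the aryl cyclohexyl thiourea to a hydroxyl oxygen (five bonds from C1). Not drawn is a hydrogen bond at all three points, from another hydrogen on nitrogen of the aryl cyclohexyl thiourea to a carbonyl oxygen (two bonds from C1). The carbonyl group on the alkene lies under the diene (endo), and the other approach is not told here.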